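What sits at the reacting atoms of the first molecule? In `Fc1cccc([C:2]#[N+:7][O-:3])c1`, C2 carries a phenyl ring with a fluorine meta to C2. C2 is also joined to N7 by a triple bond, and N7 is joined to O3 by a single bond. This chain of three atoms is the nitrile oxide, with a formal positive charge on N7 and a formal negative charge on O3.

And at those of the second? `COC(=O)[C:8]#[C:5]C(F)(F)F` is an alkyne, with C8 and C5 at the two ends of its triple bond. C8 carries a methyl ester group, attached through the carbonyl carbon, and C5 carries a trifluoromethyl group. Neither C8 nor C5 bears a hydrogen.

What do the two molecules make? They make one molecule, `COC(=O)[c:8]1[c:2](-c2cccc(F)c2)[n:7][o:3][c:5]1C(F)(F)F`, an isoxazole whose ring has five atoms: O3, N7, C2, C8 and C5, in that order.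

As drawn, from left to right, this step is a 1,3-dipolar cycloaddition of a nitrile oxide to an alkyne.

Which bonds are new on the product side? Two bonds form, C2-C8 and O3-C5. The ends of the chain, C2 and O3, each take one carbon of the alkyne. C2-C8 links the carbon bearing the aryl ring to the carbon bearing the ester group. O3-C5 links the oxygen to the carbon bearing the trifluoromethyl group.

Which bonds are gone? As drawn, none breaks. The triple bond C2-N7 becomes a double bond, and so does the triple bond C8-C5. The formal charges on N7 and O3 are gone as well.

The two levels differ in how the energy is computed, not in the structures: the geometries are those of B3LYP-D3(BJ)/def2-SVP; the energies are electronic, in the gas phase; a reaction energy is the difference between the separate, relaxed molecules of the two sides. At B3LYP-D3(BJ)/def2-SVP this step's reaction energy is -83.8 kcal/mol; at ωB97M-V/def2-TZVP it is -87.7 kcal/mol: a shift of -3.9 kcal/mol. Over 231 counted steps of this class, the median shift is -3.5 kcal/mol, with eight of ten between -4.5 kcal/mol and -2.6 kcal/mol; among those counted, this step lies inside that span. For a further step of this class, the reaction energy at ωB97M-V/def2-TZVP is estimated as the one at B3LYP-D3(BJ)/def2-SVP less 3.5 kcal/mol, usually to within 1.0 kcal/mol, as far as that span reaches from the median; it is the shift's spread that the margin measures: how near either level comes to the true value is another matter. On this step: -83.8 kcal/mol less 3.5 kcal/mol gives -87.3 kcal/mol, where ωB97M-V/def2-TZVP gives -87.7 kcal/mol, a gap of 0.4 kcal/mol, inside the margin.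

How often such an estimate holds was counted on some computed cases of the class; for further cases it may hold less often.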